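`Clc1ccc([N:5]=[N+:2]=[N-:3])cc1.C[C:6](C)=[CH:9]CC#N`

The bonds to be made run from N5 and N3, the two ends of the azide chain in `Clc1ccc([N:5]=[N+:2]=[N-:3])cc1`, to C6 and C9, the two ends of the carbon-carbon double bond in `C[C:6](C)=[CH:9]CC#N`. As drawn, nothing breaks outright: N5-N2 and C6-C9 each drops to a single bond, and the two new bonds to carbon close a ring of five atoms, made up of C6, C9, N5, N2 and N3. N2, the central atom of the chain, forms no new bond and ends up between N5 and N3 in the ring. The chain N5, N2, N3 stays connected in each product, as does the link from C6 to C9.

The four end atoms differ in what they carry. N5 bears the chlorinated phenyl ring, while N3 bears no substituent; C6 carries two methyl groups, while C9 carries one hydrogen and the chain ending in the cyano group.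

The open matter is the pairing. N5 can bond to C9 with N3 going to C6, the methyl-bearing carbon at terminal nitrogen path: `Clc1ccc([N:5]=[N+:2]=[N-:3])cc1.C[C:6](C)=[CH:9]CC#N>>C[C:6]1(C)[N:3]=[N:2][N:5](c2ccc(Cl)cc2)[C@H:9]1CC#N`. Or N5 can bond to C6 with N3 going to C9, the methyl-bearing carbon at substituted nitrogen path: `Clc1ccc([N:5]=[N+:2]=[N-:3])cc1.C[C:6](C)=[CH:9]CC#N>>C[C:6]1(C)[N:5](c2ccc(Cl)cc2)[N:2]=[N:3][C@H:9]1CC#N`. Read around the ring, the product `C[C:6]1(C)[N:3]=[N:2][N:5](c2ccc(Cl)cc2)[C@H:9]1CC#N` runs C6, N3, N2, N5, C9, with the carbon bearing two methyl groups bonded to the unsubstituted nitrogen; the product `C[C:6]1(C)[C@H:9](CC#N)[N:3]=[N:2][N:5]1c1ccc(Cl)cc1` runs C6, N5, N2, N3, C9, with that same carbon bonded to the nitrogen bearing the aryl ring.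

Three things are open. How high does each transition state stand? Which of the pairings has the lower barrier, and by how much? And how do the two alkene carbons differ in charge from one transition state to the other?

Each path is a single reaction step, and at its transition state the reacting atoms form a ring of five atoms. Bond changes along the two paths are described in one convention: the bond orders are of Wiberg's kind, in the IAO basis and the charges are IAO charges, at B3LYP-D3(BJ)/def2-SVP. How far along the path does each saddle point lie? In the calculation, the transition state is early in both paths.

Now the heights. What follows is electronic energy at ωB97M-V/def2-TZVP on geometries from B3LYP-D3(BJ)/def2-SVP in the gas phase, with each barrier counted from the separated molecules, wherever nothing else is named. With the two saddle points on one scale, from the methyl-bearing carbon at substituted nitrogen path to the methyl-bearing carbon at terminal nitrogen path the barrier in electronic energy above the separated molecules at ωB97M-V/def2-TZVP//B3LYP-D3(BJ)/def2-SVP in the gas phase goes up by 2.0 kcal/mol, from 17.9 kcal/mol to 19.9 kcal/mol. As a verdict on the computed barriers, the methyl-bearing carbon at substituted nitrogen path is favoured over the methyl-bearing carbon at terminal nitrogen path, of the paths computed.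

Turning to the structures of the two saddle points, the two paths are about the same in the mean share of their change in bond order that the two forming bonds have made, the charge on N5, the charge on N3 and the synchronicity, all at the transition state. That leaves the alkene carbons C6 and C9, which exchange their nitrogen partners between the paths. The calculation has C9 with a charge of -0.10 e at the transition state of the methyl-bearing carbon at terminal nitrogen path, alongside C6 with a charge of 0.04 e. The other saddle point has C9 with a charge of -0.15 e at the transition state of the methyl-bearing carbon at substituted nitrogen path, alongside C6 with a charge of 0.07 e.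

And the two products, once relaxed? The reaction energy in electronic energy between the separate, relaxed molecules of the two sides at ωB97M-V/def2-TZVP//B3LYP-D3(BJ)/def2-SVP in the gas phase on the methyl-bearing carbon at substituted nitrogen path, -30.3 kcal/mol, is higher than that on the methyl-bearing carbon at terminal nitrogen path, -32.5 kcal/mol. Finally, for the same two transition states, the barrier in electronic energy above the separated molecules at B3LYP-D3(BJ)/def2-SVP in the gas phase on the methyl-bearing carbon at substituted nitrogen path, 11.0 kcal/mol, is lower than that on the methyl-bearing carbon at terminal nitrogen path, 13.1 kcal/mol.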